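I start with what is drawn. The first molecule is `CS[c:4]1o[cH:9][cH:1][cH:8]1`, a five-membered ring holding one oxygen. C4 carries a methylthio group and sits next to the ring oxygen. C9 sits on the other side of that oxygen and bears only hydrogen. C8 and C1 are the two ring carbons between them. The second molecule is `C/[CH:6]=[CH:7]/C=O`. C6 carries a methyl group. C7 carries the aldehyde group. C6 and C7 are joined by a double bond.

Now the product, `CS[C@@:4]12O[C@@H:9]([CH:1]=[CH:8]1)[C@H:7](C=O)[C@H:6]2C`. I go through it bond by bond. C4-C6 forms. C9-C7 forms. That makes two new carbon-carbon bonds. C4-C8 drops to a single bond. C1-C9 drops to a single bond. C6-C7 drops to a single bond. C8-C1 rises to a double bond. The oxygen still links C4 and C9, so in the product it is a bridge. The methylthio group ends up on a bridgehead, C4, right beside the methyl-bearing C6. The aldehyde-bearing C7 is joined to the other bridgehead, C9.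

At the saddle point the reacting atoms C4, C8, C1, C9, C7 and C6 form a ring of six atoms. The arrangement is exo, with the aldehyde partner s-cis. The saddle point and the minima on both sides were optimised at B3LYP-D3(BJ)/def2-SVP. Every other level is a single point on those geometries.

My questions are plain. How high is the barrier at the geometry's own level? What does each of the other levels give for it? What does each give for the reaction energy? By how much does each barrier differ from the one at the geometry's own level?

I need a convention before any energy: what follows is electronic energy at B3LYP-D3(BJ)/def2-SVP in the gas phase wherever nothing else is named, with each barrier counted from the separated molecules.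

Barriers come before anything else, one level after another: on the geometries optimised at B3LYP-D3(BJ)/def2-SVP, the saddle point's and those of the minima on both sides, the barrier in electronic energy above the separated molecules in the gas phase comes to 16.6 kcal/mol at B3LYP-D3(BJ)/def2-SVP, 28.6 kcal/mol at B3LYP/6-31G(d), 22.4 kcal/mol at B3LYP-D3(BJ)/def2-TZVP, 16.8 kcal/mol at M06-2X/6-31G(d), 18.7 kcal/mol at ωB97X-D/def2-SVP and 24.2 kcal/mol at ωB97X-D/def2-TZVP.

Next the reaction energies, in the same order of levels. The optimisation level yields a reaction energy of -6.6 kcal/mol in electronic energy between the separate, relaxed molecules of the two sides at B3LYP-D3(BJ)/def2-SVP in the gas phase. I then find a reaction energy of 2.7 kcal/mol in electronic energy between the separate, relaxed molecules of the two sides at B3LYP/6-31G(d)//B3LYP-D3(BJ)/def2-SVP in the gas phase. Next I note a reaction energy of -0.9 kcal/mol in electronic energy between the separate, relaxed molecules of the two sides at B3LYP-D3(BJ)/def2-TZVP//B3LYP-D3(BJ)/def2-SVP in the gas phase. After that stands a reaction energy of -13.2 kcal/mol in electronic energy between the separate, relaxed molecules of the two sides at M06-2X/6-31G(d)//B3LYP-D3(BJ)/def2-SVP in the gas phase. Then comes a reaction energy of -12.7 kcal/mol in electronic energy between the separate, relaxed molecules of the two sides at ωB97X-D/def2-SVP//B3LYP-D3(BJ)/def2-SVP in the gas phase. The series closes with a reaction energy of -7.6 kcal/mol in electronic energy between the separate, relaxed molecules of the two sides at ωB97X-D/def2-TZVP//B3LYP-D3(BJ)/def2-SVP in the gas phase.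

Now the shifts of the barrier against the geometry's own level. Going from B3LYP-D3(BJ)/def2-SVP to B3LYP/6-31G(d)//B3LYP-D3(BJ)/def2-SVP, in electronic energy in the gas phase, raises the barrier, counted from the separated molecules, by 12.0 kcal/mol. Going from B3LYP-D3(BJ)/def2-SVP to B3LYP-D3(BJ)/def2-TZVP//B3LYP-D3(BJ)/def2-SVP, in electronic energy in the gas phase, raises the barrier, counted from the separated molecules, by 5.9 kcal/mol. Going from B3LYP-D3(BJ)/def2-SVP to M06-2X/6-31G(d)//B3LYP-D3(BJ)/def2-SVP, in electronic energy in the gas phase, moves the barrier, counted from the separated molecules, by 0.3 kcal/mol, which counts as about the same. Going from B3LYP-D3(BJ)/def2-SVP to ωB97X-D/def2-SVP//B3LYP-D3(BJ)/def2-SVP, in electronic energy in the gas phase, raises the barrier, counted from the separated molecules, by 2.2 kcal/mol. Going from B3LYP-D3(BJ)/def2-SVP to ωB97X-D/def2-TZVP//B3LYP-D3(BJ)/def2-SVP, in electronic energy in the gas phase, raises the barrier, counted from the separated molecules, by 7.7 kcal/mol.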